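`C[Si](C)(C)O[C:5](=[CH2:4])[CH2:3][S@@:1](C)=[O:6]`

One bond has to be made, C4-O6, and one has to be broken, C3-S1, in the step `C[Si](C)(C)O[C:5](=[CH2:4])[CH2:3][S@@:1](C)=[O:6]>>C[Si](C)(C)O[C:5]([CH2:4][O:6][S:1]C)=[CH2:3]`. As drawn, from left to right, this step is a [2,3]-sigmatropic rearrangement of an allylic sulfoxide or selenoxide (the Mislow-Evans type).

The reactant, `[CH2:4]=[C:5]([CH2:3][S@@:1](C)=[O:6])O[Si](C)(C)C`, is an open-chain molecule with no ring. C4 is a terminal methylene carbon, joined by a double bond to C5. C5 bears the oxygen of a trimethylsilyl ether and is also bonded to C3, and the alkene is thereby a silyl enol ether. C3 is a methylene group that links C5 to the sulfoxide sulfur. S1 bears C3, a methyl group and O6, and the drawing assigns it a defined configuration. O6 is bonded to S1 alone. The reacting atoms make up a chain of five, running C4, C5, C3, S1, O6, and the two atoms that become bonded, C4 and O6, stand at its two ends.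

Beyond the bond that forms and the bond that breaks, two carbon-carbon bonds change in the same step: C5-C3 rises to a double bond and C4-C5 drops to a single bond. The trimethylsilyloxy group stays on C5, and the methyl group stays on S1. Neither group has a bond that changes.

The product, `[CH2:3]=[C:5]([CH2:4][O:6][S:1]C)O[Si](C)(C)C`, is a sulfenate ester. Its new features are the C4-O6 bond and a terminal alkene in which C3 is the methylene end. C4 now bears O6, and S1 now bears O6 and the methyl group. The link between sulfur and oxygen, drawn double in the reactant, is drawn single here, and the product carries no configuration mark at S1.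

Barriers from the reactant at its lowest located minimum, in electronic energy, in the gas phase, on geometries optimised at B3LYP-D3(BJ)/def2-SVP. This step's barrier is 31.4 kcal/mol at M06-2X/def2-TZVP and 31.9 kcal/mol at ωB97M-V/def2-TZVP: it moves by +0.5 kcal/mol. Over 99 steps of the class, computed alike, that change has a median of +0.4 kcal/mol; its middle eight tenths run from -0.2 kcal/mol to +1.0 kcal/mol: this step lies inside that span. A small median move, +0.4 kcal/mol: what counts on a next step of this class computed alike is the allowance, 0.6 kcal/mol around the barrier at M06-2X/def2-TZVP with the median added: it held in eight of ten or more of these steps. This step's own sum, 31.8 kcal/mol, misses its barrier at ωB97M-V/def2-TZVP by 0.1 kcal/mol: within the allowance; without the median added the miss is 0.5 kcal/mol; this step is one of the 99 steps counted.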